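Start with what sits on the reacting atoms in `c1cc([C:2](CCC/[CH:6]=[CH:1]/[CH:7]=[CH2:9])=[CH2:8])co1>>c1cc([C@@:2]23CCC[C@H:6]2[CH:1]=[CH:7][CH2:9][CH2:8]3)co1`. C2 carries a furan ring, attached at its three-position, and a chain of three methylene groups, and it is double-bonded to the terminal methylene C8. The chain ends on C6, so three carbons link C2 and C6. C6 bears one hydrogen and is double-bonded to C1. C1 is singly bonded to C7, and C7 is double-bonded to the terminal methylene C9. C1, C7 and C9 carry hydrogen alone.

Which atoms must meet to reach the product? The drawn product is `[CH:7]1=[CH:1][C@@H:6]2CCC[C@@:2]2(c2ccoc2)[CH2:8][CH2:9]1`. In it C9 is bonded to C8, and C6 is bonded to C2. So C9-C8 forms and C6-C2 forms, and these are the two new bonds.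

What becomes of the old double bonds? C9-C7 drops to a single bond, C1-C6 drops to a single bond and C8-C2 drops to a single bond. C7-C1 rises to a double bond. The diene has thus given up both of its double bonds and holds a new one between its two inner carbons.

What does the product look like as a whole? It holds a six-membered ring fused to a five-membered ring, and the two rings share one bond. That shared bond is the new C6-C2. The furan ring keeps all of its bonds and stays on C2, which is now bound to four carbons.

How high is the pass from the open chain to the fused rings?

No structure was relaxed in a solvent: each number there rests on single points at the gas-phase geometries and is set against the gas phase; energies are electronic, at B3LYP-D3(BJ)/def2-SVP, the barrier counted from the minimum at the reactant end of the path; 0.5 kcal/mol or less counts as about the same. The calculation gives a barrier of 21.1 kcal/mol in the gas phase for this step.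

Acetonitrile raises the barrier by 0.4 kcal/mol in the conductor-like model and raises it by 0.2 kcal/mol in SMD: both count as about the same as in the gas phase. Toluene raises the barrier by 0.3 kcal/mol in the conductor-like model and raises it by 0.3 kcal/mol in SMD: both count as about the same as in the gas phase. Acetonitrile and toluene leave the barrier about where the other does, 0.1 kcal/mol apart, both in the conductor-like model.

Charges are IAO charges. The labelled atoms are, as drawn, the four diene carbons C6, C1, C7 and C9 and the two alkene carbons C2 and C8; at them C9-C8 and C6-C2 form, C7-C1 rises to a double bond, and C9-C7, C1-C6 and C8-C2 each drop to a single bond. At the transition state the labelled atoms bear about as much charge, signs aside, as at the reactant end of the path. Take 100 steps computed alike whose labelled atoms bear about as much charge, signs aside, at the transition state: acetonitrile in the conductor-like model lowers the barrier in 48 of them, leaves it about the same in 35 and raises it in 17; this step is among the 35 with about the same barrier; in SMD acetonitrile leaves this step's barrier about the same.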